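What exactly changes between the ring and the two products of this step?

Start from the drawing: `CC[n:8]1[n:3][c:1](-c2ccncc2)[o:7][c:6]1=O>>CC[N-:8][N+:3]#[C:1]c1ccncc1.O=[C:6]=[O:7]`.

As drawn, from left to right, this step is a loss of carbon dioxide from a 1,3,4-oxadiazol-2(3H)-one to a nitrile imine.

An ethyl group sits on N8, and a pyridine ring sits on C1, joined through the carbon para to its own nitrogen. C6 carries a carbonyl oxygen outside the ring and lies between O7 and N8. These atoms belong to a five-membered ring that runs N8, N3, C1, O7, C6. N3 has only its two ring neighbours, N8 and C1, and bears no substituent.

Two ring bonds break: C1-O7 and N8-C6. The ring opens, and one molecule becomes two. C6 leaves with O7 and the carbonyl oxygen as carbon dioxide, and C6-O7 rises to a double bond. In the other product, N8 bears a formal negative charge and N3 a formal positive charge. C1-N3 is drawn there as a triple bond, with the pyridine ring on C1.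

The zero of every barrier is the reactant at its lowest located minimum; barriers are told in electronic energy, at B3LYP-D3(BJ)/def2-SVP; nothing was optimised in a solvent model: the gas-phase geometries are kept, and the energy in such a model is computed on them as they are.

In a conductor-like polarizable continuum model of acetonitrile this step's barrier is 52.4 kcal/mol; in the SMD (solvation model based on density) continuum model of acetonitrile it is 52.9 kcal/mol; that makes a shift of +0.5 kcal/mol.

Among the steps counted for the class, 111 in all, the median shift of the barrier is +0.5 kcal/mol; eight of ten lie between +0.2 kcal/mol and +0.8 kcal/mol; this step, itself counted, lies within that span.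

Where a further step of this class comes in, the estimate of the barrier in the SMD model of acetonitrile is the value in the conductor-like model of acetonitrile plus 0.5 kcal/mol, the margin being 0.3 kcal/mol, the farthest that the span runs from its median; that margin is on the change of model alone; with 0.3 kcal/mol of margin on 0.5 kcal/mol, eight cases of ten share the sign of the shift, while its size runs from +0.2 kcal/mol to +0.8 kcal/mol.

Put to this step, the rule gives 52.4 kcal/mol plus 0.5 kcal/mol, or 52.9 kcal/mol: to the tenth the barrier computed in the SMD model of acetonitrile; without the 0.5 kcal/mol of the rule the gap is 0.5 kcal/mol.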